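`C[C:9]([CH3:8])=[C:4](c1cc(F)cc(F)c1)[CH:1]=[O:2]`

Bonds to settle for my notes: H8-O2 has to be made and H8-C8 has to be broken in `C[C:9]([CH3:8])=[C:4](c1cc(F)cc(F)c1)[CH:1]=[O:2]>>C[C:9](=[CH2:8])/[C:4](c1cc(F)cc(F)c1)=[CH:1]\[OH:2]`. The step drawn here, read from left to right, is a [1,5] sigmatropic shift of hydrogen from a methyl group, cis to the carbonyl group, to the oxygen of an enone or enal, giving a dienol. The reactant is an enal, so I start with its two double bonds: C9-C4 between carbons and C1-O2 in the carbonyl group, joined through the single bond C4-C1. C9 carries two methyl groups. One of them is C8, and H8 is one of its three hydrogens; the other methyl group has no label. C4 carries C1 and the aryl group, a phenyl ring with a fluorine at each of its two meta positions. C1 is the carbonyl carbon and bears one hydrogen. Reading along the chain gives H8, C8, C9, C4, C1, O2, and the hydrogen ends at the far end of that chain. New in the dienol: O2 bears the former H8 as a hydroxyl group, and C8 is now a methylene end. C8-C9 rises to a double bond and C4-C1 rises to a double bond, while C9-C4 drops to a single bond and C1-O2 drops to a single bond. Counted from the reactant at its lowest located minimum: electronic energies, gas phase, geometries from B3LYP-D3(BJ)/def2-SVP throughout. 25.2 kcal/mol at B3LYP-D3(BJ)/def2-SVP, 26.4 kcal/mol at B3LYP-D3(BJ)/def2-TZVP: this step's barrier moves by +1.2 kcal/mol between the two. Computed alike, 225 steps of its class show a median move of +1.1 kcal/mol; eight of ten moves range from +0.7 kcal/mol to +1.7 kcal/mol: this step lies inside that span. The B3LYP-D3(BJ)/def2-TZVP barrier of a next step computed alike is estimated from its B3LYP-D3(BJ)/def2-SVP barrier by adding the class's median, and 0.6 kcal/mol is the allowance: the sum lay that near in eight of ten or more of the steps counted. Left as they are, this step's two barriers are 1.2 kcal/mol apart; the median puts the sum at 26.3 kcal/mol, a distance of 0.1 kcal/mol: within the allowance. The 225 steps counted include this step.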